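In `N[C:1](O)=[O:3].C#[C:6][C:5](=O)[OH:9]>>C#[C:6][C:1](N)(O)[OH:3].O=[C:5]=[O:9]`, an amino group and a hydroxyl group sit on C1 of carbamic acid, next to its double bond to O3, while C6 of propiolic acid carries the carbon-carbon triple bond on one side and the carboxyl carbon C5 on the other. The steps classed with this one are steps that start from two molecules, taken from a public data set and computed anew; they share one pattern of bonds with it: a carbon-carbon bond forms, a hydrogen-oxygen bond forms, a carbon-carbon bond breaks, a hydrogen-oxygen bond breaks, a carbon-oxygen single bond becomes a double bond and a carbon-oxygen double bond becomes a single bond. The sorting looks at the changing bonds and at which of them share an atom, at nothing beyond in the molecules; the members hold up to 10 non-hydrogen atoms. In propiolic acid the carboxyl carbon C5 also bears a double-bonded oxygen and the hydroxyl oxygen O9, with H9 on O9. Both molecules are neutral as drawn. Two bonds form and two break. C1-C6 forms and C5-C6 breaks, which hands the alkyne carbon C6 from C5 to C1. O3-H9 forms and O9-H9 breaks, which hands H9 from O9 to O3. C1-O3 drops to a single bond and C5-O9 rises to a double bond. At the saddle point the reacting atoms C1, O3, H9, O9, C5 and C6 form a ring of six atoms. New in the product is the ethynyl group on C1, which now bears four groups: that ethynyl group, the amino group and two hydroxyl groups, one of them O3 with the former H9. C5 ends up in carbon dioxide, double-bonded to O9 and to its other oxygen. On geometries from B3LYP-D3(BJ)/def2-SVP throughout: electronic energies in the gas phase, with barriers from the separated molecules. This step's barrier reads 41.9 kcal/mol at B3LYP-D3(BJ)/def2-SVP and 48.1 kcal/mol at ωB97M-V/def2-TZVP, a move by +6.2 kcal/mol. Among the 119 steps of its class computed alike the median move is +9.9 kcal/mol; between +7.4 kcal/mol and +12.7 kcal/mol lie eight of ten: this step lies under the lower end of that span. For a next step of this class computed alike, add the class's median to its barrier at B3LYP-D3(BJ)/def2-SVP and allow 2.8 kcal/mol either way for the barrier at ωB97M-V/def2-TZVP: of the steps counted, eight of ten or more bear that out. With nothing added this step's barriers at B3LYP-D3(BJ)/def2-SVP and at ωB97M-V/def2-TZVP lie 6.2 kcal/mol apart; with the median added the sum reads 51.8 kcal/mol and misses by 3.7 kcal/mol: outside the allowance. The 119 steps counted include this step.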